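In the reactant `CC[C:4]1=[CH:9][C@H:8]2O[C@@H:2]1[CH:6]=[CH:1]2` the ethyl group sits on C4, and C4 is joined by a double bond to C9, which carries one hydrogen. C4 is also bonded to C2, one of the two bridgehead carbons. The other bridgehead is C8, which is bonded to C9. An oxygen atom links C2 and C8. The two-carbon bridge C6-C1, a double bond as drawn, links them a second way: C6 is bonded to C2 and C1 is bonded to C8. Drawn like this, the molecule is a six-membered carbon ring spanned by one oxygen atom, and that oxygen closes two five-membered rings. The ethyl group is the only substituent; every other ring carbon carries one hydrogen.

The step as drawn is `CC[C:4]1=[CH:9][C@H:8]2O[C@@H:2]1[CH:6]=[CH:1]2>>CC[c:4]1[cH:9][cH:8]o[cH:2]1.[CH:1]#[CH:6]`.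

As drawn, from left to right, this step is a retro-Diels-Alder loss of an alkyne from a 7-oxanorbornadiene to a furan.

By bond order is meant the Wiberg bond order in the IAO basis.

The drawing tells a chemist which bonds have to go. C8-C1 and C2-C6 break, and no new bond between separate atoms forms. The two-carbon bridge leaves as the alkyne `[CH:1]#[CH:6]`, and the ring with the oxygen and the ethyl group stays behind as the furan `CC[c:4]1[cH:9][cH:8]o[cH:2]1`. C6-C1 rises to a triple bond. In the furan as drawn, C8-C9 and C4-C2 gain double-bond character, and C9-C4 drops to a single bond.

The forecaster reasoned that the new furan ring should make the product side strongly downhill. It expected a transition state that would resemble the reactant and come early. The forecaster expected the oxygen bridge to weaken the framework and the new furan ring to lower the cost of the climb. The ethyl group on C4 was the one asymmetry that the forecaster weighed. The forecaster reasoned that this group should favour the double bond emerging between C4 and C2. It concluded that C2-C6 should run a little ahead of C8-C1. The forecaster still expected one coupled motion of both bonds, with a single transition state and no intermediate.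

Now for the path itself. The level is B3LYP-D3(BJ)/def2-SVP in the gas phase and the energies are given in electronic energy, unless something else is named; a barrier is counted from the minimum at the reactant end of the path. How high is the top of the climb, and what do the two breaking bonds look like there? Near the top, compare the lengths of C8-C1 and C2-C6 with their bond orders.

51% into the stretch of the path in which the bonds change, the electronic energy at B3LYP-D3(BJ)/def2-SVP in the gas phase stands at 37.0 kcal/mol above the minimum at the reactant end of the path; C8-C1 is 2.15 Å long (bond order 0.41), C2-C6 is 2.14 Å long (0.42).

Where exactly is the saddle point? The transition state lies at 52% of the stretch of the path in which the bonds change. In terms of position, the blind forecast that the transition state would be early does not hold: judged by how far the bond changes have come, the transition state is central.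

For the height of that top, the calculation finds a barrier in electronic energy above the minimum at the reactant end of the path at B3LYP-D3(BJ)/def2-SVP in the gas phase that comes to 37.0 kcal/mol. Beside it stands a barrier in electronic energy above the minimum at the reactant end of the path at ωB97M-V/def2-TZVP//B3LYP-D3(BJ)/def2-SVP in the gas phase that comes to 42.1 kcal/mol. The blind forecast of 31.0 kcal/mol for the barrier in electronic energy above the minimum at the reactant end of the path at B3LYP-D3(BJ)/def2-SVP in the gas phase came out 6.0 kcal/mol too low.

The next question for anyone reading the drawing is the sequence. Do C8-C1 and C2-C6 go one after the other, or do they move as a pair? The blind forecast that C2-C6 would change before C8-C1 along the path does not hold: along the path C8-C1 and C2-C6 change together. C8-C1 reaches half of its change at 46% of the stretch of the path in which the bonds change, and C2-C6 reaches half of its change at 46% of that stretch. C8-C1 and C2-C6 are about equally far along at the transition state.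

And what of the shape of the whole climb? The blind forecast that the path would run in one stage holds: the path runs in one stage.

Past the top, keep an eye on the same two bonds and on the energy.

73% into the stretch of the path in which the bonds change, the electronic energy at B3LYP-D3(BJ)/def2-SVP in the gas phase stands at 31.4 kcal/mol above the minimum at the reactant end of the path; C8-C1 is 2.37 Å long (bond order 0.16), C2-C6 is 2.36 Å long (0.16). The point at 73% of that stretch is not the path's end: its energy stands 21.0 kcal/mol above the minimum at the product end of the path. The calculation gives a reaction energy in electronic energy between the minima at the two ends of the path at B3LYP-D3(BJ)/def2-SVP in the gas phase that comes to 10.4 kcal/mol. The blind forecast that the product side would be strongly downhill does not hold at this level: in electronic energy between these minima, the step is uphill.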